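Here is the step as drawn: `C[CH:2]=[N+:9]=[N-:5].CO[C:1](C)=[CH2:4]>>CO[C@@:1]1(C)[N:5]=[N:9][C@H:2](C)[CH2:4]1`. The bonds to make are C2-C4 and N5-C1. C2-N9 drops to a single bond. C4-C1 drops to a single bond. C2 is the diazo carbon and carries a methyl group and a hydrogen. N5 is the terminal nitrogen. C4 is the methylene end of the alkene. C1 carries the methoxy group and a methyl group. The product is a ring of five atoms: C1, N5, N9, C2 and C4. The step drawn here, read from left to right, is a 1,3-dipolar cycloaddition of a diazo compound to an alkene.

So what is open? How high is the saddle point on this path? And which number do I call the barrier, when one saddle point can be quoted in several ways? I need a reference before anything else. Unless something else is named, barriers are counted from the separated molecules and given in electronic energy, in the gas phase, at ωB97M-V/def2-TZVP//B3LYP-D3(BJ)/def2-SVP. My reference number for this saddle point is a barrier of 20.9 kcal/mol above the separated molecules, in electronic energy at ωB97M-V/def2-TZVP//B3LYP-D3(BJ)/def2-SVP in the gas phase.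

Now I go through the kinds of energy in turn, with the same saddle point each time. Here I write down a barrier of 22.2 kcal/mol above the separated molecules, in electronic energy with zero-point energy at ωB97M-V/def2-TZVP//B3LYP-D3(BJ)/def2-SVP in the gas phase. Next I note a barrier of 21.5 kcal/mol above the separated molecules, in enthalpy at ωB97M-V/def2-TZVP//B3LYP-D3(BJ)/def2-SVP in the gas phase. Going from electronic energy to enthalpy at B3LYP-D3(BJ)/def2-SVP in the gas phase moves the barrier, counted from the separated molecules, by 0.6 kcal/mol: the two values count as about the same.

Then free energy. The free energy of activation is the gap in Gibbs free energy between the transition state and the separated reactants, the quantity that enters the rate constant in transition-state theory. I take the harmonic treatment at the pressure standard state. That step yields a barrier of 34.9 kcal/mol above the separated molecules, in free energy (harmonic, 1 atm) at ωB97M-V/def2-TZVP//B3LYP-D3(BJ)/def2-SVP in the gas phase. Going from electronic energy to free energy (harmonic, 1 atm) at B3LYP-D3(BJ)/def2-SVP in the gas phase raises the barrier, counted from the separated molecules, by 14.0 kcal/mol.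

The low modes are the next setting I change. With them treated the other way, I arrive at a barrier of 35.1 kcal/mol above the separated molecules, in free energy (low modes after Grimme, 1 atm) at ωB97M-V/def2-TZVP//B3LYP-D3(BJ)/def2-SVP in the gas phase.

The standard state is the final setting. I switch to the concentration standard and redo both treatments. The harmonic one stands at a barrier of 33.0 kcal/mol above the separated molecules, in free energy (harmonic, 1 M) at ωB97M-V/def2-TZVP//B3LYP-D3(BJ)/def2-SVP in the gas phase. The Grimme one stands at a barrier of 33.2 kcal/mol above the separated molecules, in free energy (low modes after Grimme, 1 M) at ωB97M-V/def2-TZVP//B3LYP-D3(BJ)/def2-SVP in the gas phase.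

That leaves one question: where does the step lead? The step has a reaction energy that comes to -38.2 kcal/mol between the minima at the two ends of the path, in electronic energy at ωB97M-V/def2-TZVP//B3LYP-D3(BJ)/def2-SVP in the gas phase. The step shows a reaction energy that comes to -29.4 kcal/mol between the minima at the two ends of the path, in electronic energy at B3LYP-D3(BJ)/def2-SVP in the gas phase.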